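`O=C1CC[N+:2](=[CH2:9])[N-:4]1.Cl[C:1]#[CH:8]`

Which bonds have to be made and broken among C9, C8, N4 and C1 in `O=C1CC[N+:2](=[CH2:9])[N-:4]1.Cl[C:1]#[CH:8]>>O=C1CC[N:2]2[CH2:9][CH:8]=[C:1](Cl)[N:4]12`?

The step drawn here, read from left to right, is a 1,3-dipolar cycloaddition of an azomethine imine to an alkyne.

What are the two molecules? The azomethine imine `[CH2:9]=[N+:2]1CCC(=O)[N-:4]1` is a five-membered ring of two nitrogens, N2 and N4, a carbonyl carbon and two methylene carbons. N2 carries the formal positive charge and a double bond to the exocyclic methylene carbon C9. N4, bonded to N2 and to the carbonyl carbon, carries the formal negative charge. The alkyne `[CH:8]#[C:1]Cl` has a triple bond between C1 and C8; C1 bears the chlorine and C8 bears a hydrogen.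

Which bonds change? Two bonds form: C9-C8 joins the methylene end to the hydrogen-bearing alkyne carbon, and N4-C1 joins the negatively charged nitrogen to the chlorine-bearing carbon. None breaks outright. C9-N2 drops to a single bond, and C8-C1 drops to a double bond.

What is new in the product? `O=C1CC[N:2]2[CH2:9][CH:8]=[C:1](Cl)[N:4]12` has a new five-membered ring of N2, C9, C8, C1 and N4, fused to the original ring along the two nitrogens. Both nitrogens are now formally neutral, and the new double bond carries chlorine on C1 and hydrogen on C8.

The class here is one where two molecules meet at the saddle point; the barriers stand above the separated molecules, and B3LYP-D3(BJ)/def2-SVP, gas phase, supplied energies, geometries and harmonic frequencies.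

To the electronic barrier is added the change in zero-point energy, the energy that a molecule's vibrations keep even at absolute zero.

A barrier of 6.8 kcal/mol with zero-point energy stands beside this step's electronic barrier of 5.9 kcal/mol: the correction is +0.9 kcal/mol.

The corrections of 392 counted steps of the class have a median of +1.0 kcal/mol; four fifths lie from +0.7 kcal/mol to +1.4 kcal/mol; the step told here lies inside that range.

Adding 1.0 kcal/mol to the electronic barrier of each of these steps gave the one with zero-point energy to within 0.4 kcal/mol in at least four cases in five: the margin to keep.

Here: 5.9 kcal/mol plus 1.0 kcal/mol makes 6.9 kcal/mol, against 6.8 kcal/mol computed: 0.1 kcal/mol apart, inside the margin.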